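What did the forecaster have in hand? Only the drawn structures, the list of bonds that change, and the method and medium to be used. It had no energy, no distance and no bond order from any calculation. The reactant is `C/[CH:1]=[C:4](\C(N)=O)[O:2][C:5](=O)O` and the product is `C[CH:1]([C:5](=O)O)[C:4](C(N)=O)=[O:2]`. In the reactant the carboxyl carbon C5 hangs on the enol oxygen O2, which sits on C4, and C4 is doubly bonded to C1, the carbon that carries the methyl group. In the product C5 sits on C1 and C4 has become a ketone carbon next to the amide group. Reading the two drawings side by side, C1-C5 forms and C5-O2 breaks. The reacting atoms C1, C4, O2 and C5 make a ring of four atoms at the transition state.

How high should such a barrier be? The forecaster reasoned that a shift through four centres is geometrically awkward, so it expected a high barrier. It thought two things would keep the value below the worst case. The forecaster argued that the migrating carbon, bearing oxygens, should be strongly electrophilic and open to attack by the enol terminus. It reasoned that the lone pairs of the migrating group's own carbonyl oxygen could help the electrons reorganise. The forecaster judged that the amide group on C4 would draw density away from the enol and push the barrier back up somewhat. For the geometry, it expected both the forming and the breaking bond to be long at the saddle point. The transition state was expected to be central.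

What has to be known before any of this can be weighed? The geometry of the saddle point, to begin with. For the new carbon-carbon contact, the optimised structure has C1-C5 measuring 2.05 Å at the transition state, against C1-C5 measuring 1.52 Å at the product end of the path. The blind forecast of 2.05 Å for C1-C5 at the transition state came out exactly right, which counts as a hit. What of the bond to oxygen? It starts as C5-O2 measuring 1.35 Å at the reactant end of the path and the saddle point shows C5-O2 measuring 1.71 Å at the transition state. On that distance, the forecast of 1.90 Å for C5-O2 came out 0.19 Å too long.

Lengths alone do not say how far the bonding has changed, and a definition is needed here: by bond order is meant the Wiberg bond order in the IAO basis, by charge the IAO charge, at B3LYP-D3(BJ)/def2-SVP. The calculation finds C1-C5 with a bond order of 0.39 at the transition state and C5-O2 with a bond order of 0.52. The two bonds that only change their order appear as C4-O2 with a bond order of 1.37 and C1-C4 with a bond order of 1.33. In terms of progress, C1-C5 has made 41% of its change in bond order, and C5-O2 has made 50% of its change in bond order. Where does that put the saddle point along the path? On average the two forming and breaking bonds stand at 45% of their change in bond order, and along the path the bonds change in one stage. The blind forecast that the transition state would be central holds: the transition state is central.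

Does charge move on the reacting atoms? The enol terminus goes from C1 with a charge of -0.09 e at the reactant end of the path to C1 with a charge of -0.24 e at the transition state. The migrating carbon goes from C5 with a charge of 0.66 e at the reactant end of the path to C5 with a charge of 0.59 e at the transition state.

The energies remain, and they need a convention: what follows is electronic energy at ωB97M-V/def2-TZVP on geometries from B3LYP-D3(BJ)/def2-SVP in the gas phase wherever nothing else is named, with each barrier counted from the minimum at the reactant end of the path. Between the two ends the computation yields a reaction energy of -10.5 kcal/mol in electronic energy between the minima at the two ends of the path at ωB97M-V/def2-TZVP//B3LYP-D3(BJ)/def2-SVP in the gas phase. How high is the climb to the ring of four atoms? The saddle point stands at a barrier of 57.2 kcal/mol in electronic energy above the minimum at the reactant end of the path at ωB97M-V/def2-TZVP//B3LYP-D3(BJ)/def2-SVP in the gas phase. As to that height, the blind forecast of 38.0 kcal/mol for the barrier in electronic energy above the minimum at the reactant end of the path at ωB97M-V/def2-TZVP//B3LYP-D3(BJ)/def2-SVP in the gas phase came out 19.2 kcal/mol too low.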